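In the reaction `CC(=O)[C:5]#[N+:8][N-:4]C.C1C[C:6](=[O:9])C1>>CC(=O)[C:5]1=[N:8][N:4](C)[C:6]2(CCC2)[O:9]1`, an acetyl group sits on C5 and a methyl group on N4, while C6 is the carbonyl carbon of a four-membered ring, flanked by two methylene groups of that ring. The step drawn here, read from left to right, is a 1,3-dipolar cycloaddition of a nitrile imine to a carbonyl group. The nitrile imine `C[N-:4][N+:8]#[C:5]C(C)=O` is drawn as the chain C5, N8, N4, with a triple bond between C5 and N8, a positive formal charge on N8 and a negative formal charge on N4. Its partner, cyclobutanone, `[O:9]=[C:6]1CCC1`, has a double bond between C6 and O9. Two bonds form: C5-O9 joins the acetyl-bearing carbon to the carbonyl oxygen, and N4-C6 joins the methyl-bearing nitrogen to the carbonyl carbon. O9-C6 drops to a single bond. The product `CC(=O)[C:5]1=[N:8][N:4](C)[C:6]2(CCC2)[O:9]1` has a double bond between C5 and N8 and carries formal charges on neither nitrogen. Its new five-membered ring contains O9, C5, N8, N4 and C6, and C6 is the spiro atom shared with the four-membered ring. The barriers told here are electronic energies, all at B3LYP-D3(BJ)/def2-SVP; nothing was optimised in a solvent model: the gas-phase geometries are kept, and the energy in such a model is computed on them as they are; the zero of every barrier is the separated molecules. In the gas phase this step's barrier is 2.8 kcal/mol; in a conductor-like polarizable continuum model of toluene it is 5.1 kcal/mol: the change of medium shifts the barrier by +2.3 kcal/mol. Among the steps counted for the class, 54 in all, the barrier shifts by a median of +1.6 kcal/mol, in eight of ten steps by +1.0 kcal/mol to +2.1 kcal/mol; this step is one of the counted; it lies above that span. As for a further step of this class, add 1.6 kcal/mol to its barrier in the gas phase to estimate the one in the conductor-like model of toluene, the margin being 0.6 kcal/mol, the farthest that the span runs from its median; no error of a continuum model is in that margin, only the spread of the shift. On the present step 2.8 kcal/mol plus 1.6 kcal/mol comes out at 4.4 kcal/mol, beside 5.1 kcal/mol computed in the conductor-like model of toluene, so that 0.7 kcal/mol lies between the two, outside the margin; with nothing added the gap would be 2.3 kcal/mol.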